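`CCOC(=O)c1ccc(-[c:4]2[n:3][n:7][n:2](C)[n:8]2)o1`

Which bonds have to be made and broken among C4, N3, N7, N2 and N8? Read them off the step as drawn: `CCOC(=O)c1ccc(-[c:4]2[n:3][n:7][n:2](C)[n:8]2)o1>>CCOC(=O)c1ccc([C:4]#[N+:8][N-:2]C)o1.[N:3]#[N:7]`. The step drawn here, read from left to right, is a loss of dinitrogen from a 2,5-disubstituted tetrazole to a nitrile imine.

What is the reactant? It is a single molecule in which a tetrazole is joined through C4 to a furan ring. The tetrazole is a five-membered ring of one carbon and four nitrogens. Walk round it and you meet C4, N3, N7, N2 and N8, and N8 closes the ring back onto C4.

What sits on these atoms? C4 carries the furan ring, N2 carries a methyl group, and N3, N7 and N8 carry no substituent. The furan carbon that holds the tetrazole and the furan carbon that holds an ethyl ester group are the two neighbours of the ring oxygen. The furan ring, the ester group and the methyl group keep every bond they have as drawn.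

Which bonds break? Two of them, C4-N3 and N2-N7, and both are bonds of the tetrazole ring. Does any bond form between atoms that were apart? No: each pair of atoms still bonded on the right was already bonded in the ring. Cut a ring at two places and you have two pieces, so one molecule on the left gives two on the right.

What is new on the right? N7-N3 is now the triple bond of dinitrogen. C4-N8 is a triple bond in an open chain that runs from the furan ring through C4 and N8 to N2. In that chain N8 bears a formal positive charge, and N2, with its methyl group, bears a formal negative charge.

B3LYP-D3(BJ)/def2-SVP, gas phase, for energies, geometries and harmonic frequencies alike; in this class one molecule passes through the saddle point, and both barriers count from the reactant at its lowest located minimum. Added here is the change in zero-point energy, the energy that a molecule's vibrations keep even at absolute zero. 43.9 kcal/mol in electronic energy, 40.0 kcal/mol with zero-point energy: a correction of -3.9 kcal/mol. Four in five of 197 counted reactions of the class show a correction from -3.9 kcal/mol to -3.6 kcal/mol, median -3.7 kcal/mol. What to try on a further reaction of the class: take off 3.7 kcal/mol, allow a margin of 0.2 kcal/mol; at least four cases in five stayed inside that. For this reaction the median correction gives 40.2 kcal/mol, the computed barrier 40.0 kcal/mol: a gap of 0.2 kcal/mol, inside the margin.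

How often such an estimate holds was counted on some computed cases of the class; for further cases it may hold less often.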